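`C[N:8]([CH2:5][CH:6]=[CH2:3])[C:9](C(N)=O)=[CH2:1]`

Drawn structures: in both reactants N8 carries a methyl group, the allyl chain C5, C6, C3, and C9, and C9 is double-bonded to the methylene end C1. The carbamoyl member is `[CH2:3]=[CH:6][CH2:5][N:8](C)[C:9](=[CH2:1])C(N)=O` and the dimethoxymethyl member is `[CH2:3]=[CH:6][CH2:5][N:8](C)[C:9](=[CH2:1])C(OC)OC`. The one thing that differs is the group on C9, a carbamoyl group in one and a dimethoxymethyl group in the other. With labels, the carbamoyl member runs `C[N:8]([CH2:5][CH:6]=[CH2:3])[C:9](C(N)=O)=[CH2:1]>>C/[N:8]=[C:9](/C(N)=O)[CH2:1][CH2:3][CH:6]=[CH2:5]`. Six atoms take part: C1, C9, N8, C5, C6, C3. C1-C3 forms and N8-C5 breaks. C9-N8 rises to a double bond and C1-C9 drops to a single bond. C5-C6 rises to a double bond and C6-C3 drops to a single bond. The varied group therefore sits directly on a reacting atom: C9 stays bonded to N8, C1 and that group, and its bond orders change.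

The forecaster reasoned that the carbamoyl group would conjugate with the enamine. It reasoned that the nitrogen lone pair would be drained into the carbonyl (a mistake, since the carbamoyl group on C9 is only cross-conjugated and the N8 lone pair spreads onto C1 instead) and that the nucleophilic end at C1 would be depleted. The forecaster thought that this supposed stabilization of the reactant would be largely lost on the way to the transition state, and that the barrier would go up. The forecaster argued that the dimethoxymethyl group could not conjugate with the enamine and would behave close to an alkyl group. The forecaster expected the dimethoxymethyl member to have the lower barrier and guessed a size for the gap.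

Energies are given in electronic energy at ωB97M-V/def2-TZVP//B3LYP-D3(BJ)/def2-SVP in the gas phase, unless something else is named, and a barrier is counted from the reactant at its lowest located minimum. On the ordering of the two members, the blind forecast that the dimethoxymethyl member would have the lower barrier does not hold: the barrier in electronic energy above the reactant at its lowest located minimum at ωB97M-V/def2-TZVP//B3LYP-D3(BJ)/def2-SVP in the gas phase for the carbamoyl member, 32.7 kcal/mol, is lower than that for the dimethoxymethyl member, 39.5 kcal/mol. The blind forecast of 3.0 kcal/mol for the gap by which the dimethoxymethyl member would lie below the other, both barriers taken in electronic energy above the reactant at its lowest located minimum at ωB97M-V/def2-TZVP//B3LYP-D3(BJ)/def2-SVP in the gas phase, came out 9.8 kcal/mol too large. Going from the dimethoxymethyl group to the carbamoyl group on C9, the barrier in electronic energy above the reactant at its lowest located minimum at ωB97M-V/def2-TZVP//B3LYP-D3(BJ)/def2-SVP in the gas phase of the carbamoyl member lies 6.8 kcal/mol below that of the dimethoxymethyl member.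

Now the transition states. By bond order is meant the Wiberg bond order in the IAO basis, by charge the IAO charge, at B3LYP-D3(BJ)/def2-SVP. C9 is bonded to both C1 and N8. C1-C3 is the forming bond on one side of it, and N8-C5 is the breaking bond on the other. How far has each of these two come in each member, and what charges sit on N8, C5 and C3? The two members are about the same in the share of its change in bond order that C1-C3 has made, the share of its change in bond order that N8-C5 has made, the charge on N8, the charge on C5 and the charge on C3, all at the transition state. As for the position of the saddle point on the path, the transition state is central in both members.

C1 is the atom still to look at. The carbamoyl member has a charge of -0.27 e on C1 at the transition state of the carbamoyl member, and the dimethoxymethyl member has a charge of -0.29 e on C1 at the transition state of the dimethoxymethyl member.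

Where does the step end? The reaction energy in electronic energy between the separate, relaxed molecules of the two sides at ωB97M-V/def2-TZVP//B3LYP-D3(BJ)/def2-SVP in the gas phase for the dimethoxymethyl member, -7.4 kcal/mol, is higher than that for the carbamoyl member, -11.7 kcal/mol.

One more look at the two barriers. The barrier in electronic energy above the reactant at its lowest located minimum at B3LYP-D3(BJ)/def2-SVP in the gas phase for the carbamoyl member, 29.0 kcal/mol, is lower than that for the dimethoxymethyl member, 36.3 kcal/mol.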